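`[CH:9]#[N+:8][CH2-:5].C1CC1[CH:1]=[CH2:6]`

What does the ring closure do when the group on C1 is a cyclopropyl ring in one reaction and a cyanomethyl group in the other?

The one change is that group on C1: a cyclopropyl ring in `C1CC1[CH:1]=[CH2:6]` and a cyanomethyl group in `N#CC[CH:1]=[CH2:6]`. The partner is `[CH:9]#[N+:8][CH2-:5]` in both reactions. Let us read the cyclopropyl member as drawn, `[CH:9]#[N+:8][CH2-:5].C1CC1[CH:1]=[CH2:6]>>C1CC1[C@@H:1]1[CH:9]=[N:8][CH2:5][CH2:6]1`, and then the cyanomethyl member, `[CH:9]#[N+:8][CH2-:5].N#CC[CH:1]=[CH2:6]>>N#CC[C@H:1]1[CH:9]=[N:8][CH2:5][CH2:6]1`.

The partner brings C9 and C5, joined through N8. The double bond brings C1 and C6. Two bonds form, C9-C1 and C5-C6, while C1-C6 drops to a single bond and N8-C9 drops from a triple to a double bond. The product holds a five-membered ring. The varied group therefore stands directly on an atom that gains a bond, and C6, at the other end of the double bond, carries only hydrogens.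

That leaves some open questions. How high is the barrier with each group? Does the change reach only the bond forming at C1, or the one at C6 as well? And does the energy of the whole step respond?

Energies come in here, and unless something else is named, barriers are counted from the separated molecules and given in electronic energy, in the gas phase, at ωB97M-V/def2-TZVP//B3LYP-D3(BJ)/def2-SVP. For this pair, going from the cyanomethyl member to the cyclopropyl member raises the barrier in electronic energy above the separated molecules at ωB97M-V/def2-TZVP//B3LYP-D3(BJ)/def2-SVP in the gas phase by 3.5 kcal/mol, from 5.0 kcal/mol to 8.5 kcal/mol.

Now look inside each transition state, where bond orders are Wiberg bond orders in the IAO basis and charges are IAO charges, at B3LYP-D3(BJ)/def2-SVP. Begin with the bond at the carbon that carries the group, C9-C1, and hold C5-C6 beside it. In the cyclopropyl member, C9-C1 at the transition state of the cyclopropyl member, 2.43 Å, and C5-C6, 2.43 Å, are about the same. Turning to the cyanomethyl member, C9-C1 at the transition state of the cyanomethyl member, 2.42 Å, and C5-C6, 2.40 Å, are about the same.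

Which of the two new bonds has come further in each member? Here, at the transition state of the cyclopropyl member, C5-C6 and C9-C1 are about equally far along. For the other group, at the transition state of the cyanomethyl member, C5-C6 and C9-C1 are about equally far along. Along the whole path, the transition state is early in both members.

Now set the two members directly side by side, atom by atom: the two members are about the same in the C9-C1 distance, the C5-C6 distance, the charge on C9, the charge on C5, the charge on C1 and the charge on C6, all at the transition state.

Where does the step end? In the computed energies of the two sides, the reaction energy in electronic energy between the separate, relaxed molecules of the two sides at ωB97M-V/def2-TZVP//B3LYP-D3(BJ)/def2-SVP in the gas phase for the cyanomethyl member, -76.2 kcal/mol, and that for the cyclopropyl member, -75.4 kcal/mol, are about the same.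

One more look at the barriers, this time on the geometries' own method: the barrier in electronic energy above the separated molecules at B3LYP-D3(BJ)/def2-SVP in the gas phase for the cyanomethyl member, 2.4 kcal/mol, is lower than that for the cyclopropyl member, 6.1 kcal/mol.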